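At the reactant end of the path, before any bond has started to change, the molecule is a cyclobutenone with a fluorine atom and a furan ring on one carbon, and the step as drawn is `O=[C:6]1[CH:5]=[CH:2][C@@:9]1(F)c1ccco1>>O=[C:6]=[CH:5]/[CH:2]=[C:9](/F)c1ccco1`. The step drawn here, read from left to right, is an electrocyclic ring opening of a cyclobutenone to a vinylketene.

The reactant `O=[C:6]1[CH:5]=[CH:2][C@@:9]1(F)c1ccco1` has a ring of four carbon atoms. C6 carries the carbonyl oxygen and is bonded to C5 and to C9. C5 and C2 each carry one hydrogen atom and are joined by the double bond of the ring. C2 is bonded to C9, which completes the circuit back to C6. C9 is the saturated ring atom and bears both substituents: a fluorine atom and a furan ring, attached through the furan carbon next to the furan oxygen. Its four neighbours are all different, and C9 is drawn as a stereocentre with a defined configuration. The reacting atoms are C6, C5, C2 and C9.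

Read from left to right, the step rearranges the bonds among these reacting atoms. C6-C9 breaks. C6-C5 rises to a double bond. C2-C9 rises to a double bond. C5-C2 drops to a single bond. The product `O=[C:6]=[CH:5]/[CH:2]=[C:9](/F)c1ccco1` therefore has no four-membered ring and is an open chain running from the carbonyl oxygen through C6, C5 and C2 to C9. C6 now stands doubly bonded to the oxygen on one side and to C5 on the other, and these atoms make up the ketene unit. C5 keeps its hydrogen atom and is singly bonded to C2. C2 keeps its hydrogen atom and is doubly bonded to C9. C9, at the end of the chain opposite the ketene oxygen, keeps the fluorine atom and the furan ring; it has three neighbours in the product, and the stereocentre of the reactant is gone. The furan ring is drawn alike on both sides. The bond that breaks thus joins the carbonyl carbon to the very carbon that bears the fluorine atom and the furan ring.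

Counted from the minimum at the reactant end of the path, the energies are electronic, at B3LYP-D3(BJ)/def2-SVP in the gas phase; how far a bond has come is measured by the share made of its change in Wiberg bond order from end to end of the path. The step has a barrier of 21.3 kcal/mol and a reaction energy of -12.9 kcal/mol. The saddle point has C6-C9 at 2.13 Å (bond order 0.37). The breaking bond has come 60% of its way at the saddle point; the 632 steps of its class computed alike show a median of 59%, eight of ten between 56% and 63%: this step lies inside that span. Halved at the median of their reaction energies, -1.5 kcal/mol, these steps show a median of 58% at the saddle points of the half with the lower reaction energies and of 60% in the other half: in this class the bonds have come less far at the saddle points of the steps with the lower reaction energies; this step is of the half with the lower reaction energies. Beside two other classes computed alike, from the most downhill on, each with its median reaction energy and the median of how far the bonds have come at its saddle points: 78 steps of the kind a Diels-Alder reaction with an alkyne as the dienophile: -54.9 kcal/mol, 29%; 90 steps of the kind a [3,3]-sigmatropic rearrangement of an allylic imidate to an amide (the Overman type): -19.1 kcal/mol, 45%; this step's own class, 632 steps: -1.5 kcal/mol, 59%. On a next step of this step's class allow for 4 points to either side of the class's median: eight of ten or more of its steps lie within that; less far the lower that next step's reaction energy. On the same geometries the more reliable ωB97M-V/def2-TZVP gives this step a barrier of 26.1 kcal/mol and a reaction energy of -5.6 kcal/mol. At ωB97M-V/def2-TZVP the median reaction energy for this step's class would be about 0 kcal/mol in place of -1.5 kcal/mol.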